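`c1cc[cH:2][c:9]([c:1]1[Cl:8])-[c:7]1[c:5]([OH:10])nc2c(cc([N+]([O-])=O)c(Cl)c2)[c:4]1[O:3]CC[C@H]1NCCCC1`

A student asks what sits beside the bond C7-C9 in this molecule, and what it costs to turn that bond: `c1cc[cH:2][c:9]([c:1]1[Cl:8])-[c:7]1[c:5]([OH:10])nc2c(cc([N+]([O-])=O)c(Cl)c2)[c:4]1[O:3]CC[C@H]1NCCCC1`

Next to the axis, C4 bears an ether oxygen, C5 bears a hydroxy group, C1 bears a chlorine and C2 bears a hydrogen. The moving bond joins C7 of the quinoline-type core to C9 of the chlorophenyl ring. The step is the passage of two linked aromatic rings through one plane. Away from the axis, the benzo ring of the core carries a nitro group and a chlorine on neighbouring carbons, and the ether chain runs from O3 through a pair of methylene carbons to a saturated nitrogen ring. Behind the energies and coordinates stands OrbMol v2, which is a neural network potential.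

A forecaster read the same drawing and saw that C7 was flanked on both sides by substituted carbons, while C9 carried a single heavy neighbour, Cl8, beside the hydrogen H2. From that pattern the forecaster judged that the rings began close to perpendicular, with a small departure as the hydroxyl hydrogen leaned and the side chain folded over the ring. In the flat form, the forecaster took the chlorine passing the hydroxyl oxygen as the main cost and H2 passing O3 as a lesser one. The forecaster thought the ether chain could swing out of the plane, and that the hydroxyl could turn its hydrogen toward the chlorine for a weak attraction. Splaying angles and buckling rings were expected to soften the peak further, while regained conjugation was credited with only a little help. On those grounds, and from the usual run of biaryls with this many ortho groups, the forecaster committed to a moderate barrier.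

Now for the calculation, beginning with the geometry. The twist of one ring against the other moves from about 70° through 7° at the saddle point to about 65°. For the twist at the start the guess stood at 80°, about 10° too wide. At the transition state C4 faces C2 and C5 faces C1, and the dihedral angle C4-C7-C9-C1 measures -176° in the transition structure. Next come the contacts along each edge of the ring pair. Where C4 passes C2, the nearest approach is O3···H2 at 2.06 Å. Where C5 passes C1, O10···Cl8 closes to 2.72 Å at the saddle point. The atoms at the axis complete the picture. The angle C7-C9-C1 reads 131° at the saddle, against 123° in the first minimum and 122° in the second minimum. C7-C9 reads 1.50 Å at the saddle point, against 1.49 Å in the first minimum and 1.49 Å in the second minimum. The potential was fitted to ωB97M-V with def2-TZVPD.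

Energy answers the second half of the student's question. The zero is the starting form, in gas-phase electronic energy. The turn passes over a 28.9 kcal/mol barrier. The path was followed from a single starting conformer. On the barrier the forecaster offered 18.0 kcal/mol, which is 10.9 kcal/mol too low. End minus start comes to 0.8 kcal/mol, and the two count as level. The passage with C4 facing C1 was not computed.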